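What sits on the reacting atoms of `CO[c:4]1o[cH:6][cH:8][cH:9]1.C/[N:3]=[CH:5]/c1cccnc1>>CO[C@@:4]12O[C@@H:6]([CH:8]=[CH:9]1)[N:3](C)[C@H:5]2c1cccnc1`? A methoxy group stands on C4 of the furan ring, and C6 carries a hydrogen. On the imine, a pyridyl ring stands on C5 and a methyl group on N3.

As drawn, from left to right, this step is a hetero-Diels-Alder reaction of a diene with a heterodienophile.

Which bonds must change? C4-C5 and C6-N3 form, C5-N3, C4-C9 and C6-C8 drop to single bonds and C9-C8 rises to a double bond. The transition state is endo, with the reacting atoms in a ring of six atoms.

What could one expect before any energy is known? The forecaster reasoned that the furan ring should surrender part of its stabilisation on the way to the transition state. It judged the uncatalysed imine a moderate partner. It expected the methoxy group to ease the climb moderately. For the overall step, the forecaster reasoned that two new sigma bonds in place of two pi bonds should pay well. It expected the lost ring stabilisation and the bridged frame to consume much of that gain. It expected the product to end moderately below the separated molecules.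

Before any height can mean anything, which energy is meant? What follows is electronic energy at ωB97M-V/def2-TZVP on geometries from B3LYP-D3(BJ)/def2-SVP in the gas phase, with each barrier counted from the separated molecules, wherever nothing else is named. The saddle point then stands at a 29.5 kcal/mol barrier above the separated molecules, in electronic energy at ωB97M-V/def2-TZVP//B3LYP-D3(BJ)/def2-SVP in the gas phase. The blind forecast of 26.0 kcal/mol for the barrier in electronic energy above the separated molecules at ωB97M-V/def2-TZVP//B3LYP-D3(BJ)/def2-SVP in the gas phase came out 3.5 kcal/mol too low.

Does that height depend on the kind of energy? With zero-point energy, the calculation has a 30.4 kcal/mol barrier above the separated molecules, in electronic energy with zero-point energy at ωB97M-V/def2-TZVP//B3LYP-D3(BJ)/def2-SVP in the gas phase. Enthalpy gives a 29.8 kcal/mol barrier above the separated molecules, in enthalpy at ωB97M-V/def2-TZVP//B3LYP-D3(BJ)/def2-SVP in the gas phase.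

The free energy of activation is the difference in Gibbs free energy between the saddle point and the separated reactants, at a stated temperature and standard state.

The first such value is a 44.0 kcal/mol barrier above the separated molecules, in free energy (harmonic, 1 atm) at ωB97M-V/def2-TZVP//B3LYP-D3(BJ)/def2-SVP in the gas phase. The treatment of the low modes brings a 44.8 kcal/mol barrier above the separated molecules, in free energy (low modes after Grimme, 1 atm) at ωB97M-V/def2-TZVP//B3LYP-D3(BJ)/def2-SVP in the gas phase. The standard state comes next, with a 42.1 kcal/mol barrier above the separated molecules, in free energy (harmonic, 1 M) at ωB97M-V/def2-TZVP//B3LYP-D3(BJ)/def2-SVP in the gas phase. Both choices at once give a 42.9 kcal/mol barrier above the separated molecules, in free energy (low modes after Grimme, 1 M) at ωB97M-V/def2-TZVP//B3LYP-D3(BJ)/def2-SVP in the gas phase.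

And does the height depend on the method? With the saddle point and the minima on both sides kept as optimised at B3LYP-D3(BJ)/def2-SVP, the barrier in electronic energy above the separated molecules in the gas phase comes to 25.1 kcal/mol at B3LYP-D3(BJ)/def2-SVP, 29.9 kcal/mol at B3LYP-D3(BJ)/def2-TZVP, 27.2 kcal/mol at M06-2X/6-311+G(d,p), 21.7 kcal/mol at PBE0-D3(BJ)/def2-SVP and 29.5 kcal/mol at ωB97M-V/def2-TZVP. How far does each method stand from the level of the geometries? With B3LYP-D3(BJ)/def2-SVP as the reference, B3LYP-D3(BJ)/def2-TZVP//B3LYP-D3(BJ)/def2-SVP gives a barrier, counted from the separated molecules, that is 4.8 kcal/mol higher, in electronic energy in the gas phase. In the same comparison, with B3LYP-D3(BJ)/def2-SVP as the reference, M06-2X/6-311+G(d,p)//B3LYP-D3(BJ)/def2-SVP gives a barrier, counted from the separated molecules, that is 2.1 kcal/mol higher, in electronic energy in the gas phase. Finally, with B3LYP-D3(BJ)/def2-SVP as the reference, PBE0-D3(BJ)/def2-SVP//B3LYP-D3(BJ)/def2-SVP gives a barrier, counted from the separated molecules, that is 3.4 kcal/mol lower, in electronic energy in the gas phase.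

Where does the step lead? The step carries a reaction energy that comes to 7.2 kcal/mol between the minima at the two ends of the path, in electronic energy at B3LYP-D3(BJ)/def2-SVP in the gas phase. It also carries a reaction energy that comes to 0.5 kcal/mol between the minima at the two ends of the path, in electronic energy at ωB97M-V/def2-TZVP//B3LYP-D3(BJ)/def2-SVP in the gas phase. The calculation adds a reaction energy that comes to -5.7 kcal/mol between the separate, relaxed molecules of the two sides, in electronic energy at ωB97M-V/def2-TZVP//B3LYP-D3(BJ)/def2-SVP in the gas phase. The blind forecast of -10.0 kcal/mol for the reaction energy in electronic energy between the separate, relaxed molecules of the two sides at ωB97M-V/def2-TZVP//B3LYP-D3(BJ)/def2-SVP in the gas phase came out 4.3 kcal/mol too low.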